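The forecaster thought of a tame carbene the moment two fluorines appeared beside its carbon. The step, as drawn, is `F[C:6][F:5].FC(F)(F)[C:8]#[C:9]Cc1ccccc1>>FC(F)(F)[C:8]1=[C:9](Cc2ccccc2)[C@@:6]1(F)[F:5]`. As drawn, from left to right, this step is an addition of a singlet carbene to an alkyne (a cyclopropene forms). Partner A is `F[C:6][F:5]`, which bears F5 and C6, and partner B is `FC(F)(F)[C:8]#[C:9]Cc1ccccc1`, which bears C8 and C9.

What can be read off the drawing? C6 carries both fluorines, and C8 and C9 are joined by the triple bond. C8 bears the trifluoromethyl group and C9 bears the benzyl group. C6-C8 and C6-C9 are the two bonds that form, and the triple bond between C8 and C9 becomes a double bond.

Which of the two forming bonds should be the shorter at the transition state? The forecaster reasoned that the fluorine lone pairs would feed the empty orbital of the carbene and leave it electrophilic. It reasoned that this empty orbital would drain density from the pi bond. Positive charge should then build on whichever alkyne carbon was still unbonded. Such charge would be costly beside the trifluoromethyl group, and it would be tolerated on the carbon bearing the benzyl group. The forecaster concluded that C6-C8 should be distinctly shorter than C6-C9 at the transition state, with C9 expected to stay the more remote partner.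

How high should the climb be? The forecaster argued that an electron-poor alkyne would blunt an electrophilic carbene and that this should push the barrier up.

And the look of the transition state? Both forming bonds should still be long against their final lengths, and the triple bond should be only slightly disturbed. The forecaster judged that the transition state would be early.

Now the calculation, beginning with the height of the climb. Energies are given in electronic energy at B3LYP-D3(BJ)/def2-TZVP//B3LYP-D3(BJ)/def2-SVP in the gas phase, unless something else is named, and a barrier is counted from the complex of the two partners. For this step the calculation arrives at a barrier of 6.2 kcal/mol in electronic energy above the complex of the two partners at B3LYP-D3(BJ)/def2-TZVP//B3LYP-D3(BJ)/def2-SVP in the gas phase. The blind forecast of 16.0 kcal/mol for the barrier in electronic energy above the complex of the two partners at B3LYP-D3(BJ)/def2-TZVP//B3LYP-D3(BJ)/def2-SVP in the gas phase came out 9.8 kcal/mol too high. The whole step spans a reaction energy of -47.0 kcal/mol in electronic energy between the minima at the two ends of the path at B3LYP-D3(BJ)/def2-TZVP//B3LYP-D3(BJ)/def2-SVP in the gas phase.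

Which frontier orbitals of the two partners lie closer in energy? The gap from the HOMO of partner B to the LUMO of partner A at B3LYP-D3(BJ)/def2-SVP, 4.8 eV, is smaller than the gap from the HOMO of partner A to the LUMO of partner B at B3LYP-D3(BJ)/def2-SVP, 7.5 eV.

What distances does the saddle point hold? The optimised structure has C6-C8 measuring 2.05 Å at the transition state. The forecast of 2.15 Å for C6-C8 came out 0.10 Å too long, which counts as a hit. The same structure also holds C6-C9 measuring 2.62 Å. The forecast of 2.45 Å for C6-C9 came out 0.17 Å too short. The cyclopropene, for comparison, carries C6-C8 measuring 1.45 Å at the product end of the path and C6-C9 measuring 1.46 Å.

The electrons come next. By bond order is meant the Wiberg bond order in the IAO basis, by charge the IAO charge, at B3LYP-D3(BJ)/def2-SVP. At the saddle point the forming bonds appear as C6-C8 with a bond order of 0.34 at the transition state and C6-C9 with a bond order of 0.26. Beside them the structure holds C8-C9 with a bond order of 2.46 and C6-F5 with a bond order of 1.07.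

How far along is the step at this point? C6-C8 has made 33% of its change in bond order, and C6-C9 has made 25% of its change in bond order. On average the two forming bonds stand at 29% of their change in bond order. The same geometry has a synchronicity of 0.87 at the transition state. The path runs in two stages through a single transition state, with no minimum between them. The blind forecast that the transition state would be early holds: this is an early transition state.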